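`C[S:7]C(F)(F)F.COc1ccc([C:3](=[O:2])[O:9][OH:4])cc1`

I start with S7. It carries a methyl group and a trifluoromethyl group. O4 is the end of the peroxy unit, bonded to O9 and to H4. O9 sits on C3. C3 also holds the carbonyl O2 and an aryl ring with a para methoxy group. I write the step down: `C[S:7]C(F)(F)F.COc1ccc([C:3](=[O:2])[O:9][OH:4])cc1>>C[S@:7](C(F)(F)F)=[O:4].COc1ccc([C:3]([OH:2])=[O:9])cc1`.

The step drawn here, read from left to right, is an oxidation of a sulfide or thiophene at sulfur by a peracid.

Now I count bonds. Two form: S7-O4 and H4-O2. Two break: O4-H4 and O4-O9. C3-O2 drops to a single bond, and O9-C3 gains double-bond character. So O4 ends on sulfur and H4 ends on O2.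

How high is the climb? The forecaster reasoned that the trifluoromethyl group would pull electron density off the sulfur. It reasoned that the sulfur lone pair would then push less readily into the peroxide antibonding orbital. The barrier should therefore exceed that of a simple dialkyl sulfide. The forecaster thought that the para methoxy group would weaken the carboxylate as a leaving group and nudge the barrier up a little.

And the energy released? The forecaster reasoned that trading a weak oxygen-oxygen bond for a strong, polar sulfur-oxygen bond would release a great deal of energy. It thought that the trifluoromethyl group would temper that release a little.

Now I need an energy. Unless something else is named, an energy here is an electronic energy at ωB97M-V/def2-TZVP on geometries from B3LYP-D3(BJ)/def2-SVP in the gas phase, and a barrier is counted from the separated molecules. For this saddle point, the calculation gives a barrier of 22.7 kcal/mol in electronic energy above the separated molecules at ωB97M-V/def2-TZVP//B3LYP-D3(BJ)/def2-SVP in the gas phase. The blind forecast of 27.0 kcal/mol for the barrier in electronic energy above the separated molecules at ωB97M-V/def2-TZVP//B3LYP-D3(BJ)/def2-SVP in the gas phase lies 4.3 kcal/mol over the calculated value.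

I keep the structures and change the method. Keeping the structures of the saddle point and of the minima on both sides as B3LYP-D3(BJ)/def2-SVP gave them, the barrier in electronic energy above the separated molecules in the gas phase is 13.2 kcal/mol at B3LYP-D3(BJ)/def2-SVP, 12.8 kcal/mol at B3LYP-D3(BJ)/def2-TZVP, 25.1 kcal/mol at M06-2X/6-311+G(d,p) and 22.7 kcal/mol at ωB97M-V/def2-TZVP. Now I compare against the geometry's own level. The basis set comes up for review: going from B3LYP-D3(BJ)/def2-SVP to B3LYP-D3(BJ)/def2-TZVP//B3LYP-D3(BJ)/def2-SVP, in electronic energy in the gas phase, moves the barrier, counted from the separated molecules, by 0.4 kcal/mol, which counts as about the same. Then I change the functional, and going from B3LYP-D3(BJ)/def2-SVP to M06-2X/6-311+G(d,p)//B3LYP-D3(BJ)/def2-SVP, in electronic energy in the gas phase, raises the barrier, counted from the separated molecules, by 11.9 kcal/mol.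

I add a medium now, one model at a time. Going from the gas phase to a conductor-like polarizable continuum model of acetonitrile at B3LYP-D3(BJ)/def2-SVP, in electronic energy, lowers the barrier, counted from the separated molecules, by 4.3 kcal/mol. I try the second model of that solvent, and going from the gas phase to the SMD (solvation model based on density) continuum model of acetonitrile at B3LYP-D3(BJ)/def2-SVP, in electronic energy, lowers the barrier, counted from the separated molecules, by 2.0 kcal/mol. I change the solvent: going from the gas phase to a conductor-like polarizable continuum model of toluene at B3LYP-D3(BJ)/def2-SVP, in electronic energy, lowers the barrier, counted from the separated molecules, by 2.1 kcal/mol. I repeat the switch of model, and going from the gas phase to the SMD (solvation model based on density) continuum model of toluene at B3LYP-D3(BJ)/def2-SVP, in electronic energy, moves the barrier, counted from the separated molecules, by 0.4 kcal/mol, which counts as about the same.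

Where does the step lead? I get a reaction energy in electronic energy between the minima at the two ends of the path at B3LYP-D3(BJ)/def2-SVP in the gas phase that comes to -35.1 kcal/mol. I note a reaction energy in electronic energy between the minima at the two ends of the path at ωB97M-V/def2-TZVP//B3LYP-D3(BJ)/def2-SVP in the gas phase that comes to -45.4 kcal/mol. I find a reaction energy in electronic energy between the separate, relaxed molecules of the two sides at ωB97M-V/def2-TZVP//B3LYP-D3(BJ)/def2-SVP in the gas phase that comes to -37.9 kcal/mol. The blind forecast of -48.0 kcal/mol for the reaction energy in electronic energy between the separate, relaxed molecules of the two sides at ωB97M-V/def2-TZVP//B3LYP-D3(BJ)/def2-SVP in the gas phase lies 10.1 kcal/mol under the calculated value.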